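The bonds to be made and broken, by their atom labels, are read off the reaction as drawn: `CC(=O)[C:6]#[N+:9][O-:3].C/[CH:2]=[N:1]/C>>CC(=O)[C:6]1=[N:9][O:3][C@H:2](C)[N:1]1C`. The step drawn here, read from left to right, is a 1,3-dipolar cycloaddition of a nitrile oxide to an imine. In the nitrile oxide `CC(=O)[C:6]#[N+:9][O-:3]`, C6 carries an acetyl group and is triple-bonded to N9; N9 bears a formal positive charge and is bonded to O3, which bears a formal negative charge. In the imine `C/[CH:2]=[N:1]/C`, a double bond joins N1 to C2; N1 carries a methyl group, and C2 carries a methyl group and a hydrogen. Two bonds form: C6-N1 joins the nitrile oxide carbon to the imine nitrogen, and O3-C2 joins the nitrile oxide oxygen to the imine carbon. The drawing shows no pair of bonded atoms coming apart; what is gone is multiple bonding. The triple bond C6-N9 becomes a double bond, and N1-C2 drops to a single bond. The product `CC(=O)[C:6]1=[N:9][O:3][C@H:2](C)[N:1]1C` is a neutral five-membered ring, with the formal charges on N9 and O3 gone. The acetyl group now stands on a ring carbon, and C2 is drawn as a stereocentre with one configuration. The energies are electronic, in the gas phase; only the level of the energy changes: the geometries are those of B3LYP-D3(BJ)/def2-SVP; by reaction energy is meant the difference between the separate, relaxed molecules of the two sides. This step's reaction energy reads -44.4 kcal/mol at B3LYP-D3(BJ)/def2-SVP and -49.0 kcal/mol at ωB97M-V/def2-TZVP, a shift of -4.6 kcal/mol. Over 74 counted steps of this class, shifts run from -6.1 kcal/mol to -3.9 kcal/mol in eight cases of ten, with a median of -4.7 kcal/mol; this step, one of those counted, lies inside that span. For a further step of this class, its reaction energy at B3LYP-D3(BJ)/def2-SVP less 4.7 kcal/mol stands for the one at ωB97M-V/def2-TZVP, give or take 1.4 kcal/mol (how far the span above reaches from its median); such a margin covers the move from one level to the other and says nothing of the error left at the second. For this step the rule yields -44.4 kcal/mol less 4.7 kcal/mol, that is -49.1 kcal/mol; the calculation at ωB97M-V/def2-TZVP has -49.0 kcal/mol; the difference, 0.1 kcal/mol, is inside the margin.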